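In `O=[C:3]=[CH:1]F.FC(F)C[CH:4]=[O:5]>>O=[C:3]1[C@@H:1](F)[C@H:4](CC(F)F)[O:5]1`, the ketene `O=[C:3]=[CH:1]F` meets the aldehyde `[O:5]=[CH:4]CC(F)F`. C1 of the ketene bears one fluorine and one hydrogen and is double-bonded to C3. C3 bears no hydrogen: its two neighbours are C1 and an unlabelled oxygen, and it has a double bond to each. In the aldehyde, O5 is double-bonded to C4, and C4 bears one hydrogen and a methylene group. That methylene group carries a difluoromethyl group, so the two fluorines of the aldehyde stand on a carbon two bonds away from C4. The one fluorine directly on a reacting atom is the fluorine on C1.

The product `O=[C:3]1[O:5][C@@H:4](CC(F)F)[C@@H:1]1F` is a lactone with a four-membered ring of three carbons and one oxygen. Going round that ring from C3, the atoms are C1, C4 and O5, and O5 is bonded back to C3. Two bonds must form to build it. C1-C4 forms between the fluorine-bearing carbon and the aldehyde carbon, and C3-O5 forms between the central ketene carbon and the aldehyde oxygen. C1-C3 drops to a single bond, and C4-O5 drops to a single bond. The unlabelled oxygen stays double-bonded to C3, which is the carbonyl carbon of the lactone. Every atom of both reactants stays in the product. C1 and C4 each end up with four different substituents, and the product is drawn as one stereoisomer. How high is the barrier to this ring closure?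

Energies are electronic, at B3LYP-D3(BJ)/def2-SVP; the barrier is counted from the complex of the two partners; each number in a solvent rests on single points at the gas-phase geometries and is set against the gas phase; 0.5 kcal/mol or less counts as about the same. For this saddle point the calculation gives a barrier of 15.6 kcal/mol in the gas phase. For acetonitrile, the conductor-like model lowers the barrier by 0.8 kcal/mol; SMD lowers it by 1.5 kcal/mol. For toluene, the conductor-like model lowers the barrier by 0.3 kcal/mol; SMD lowers it by 0.9 kcal/mol: the first counts as about the same as in the gas phase. In the conductor-like model the barrier comes out about the same in acetonitrile and in toluene: 0.5 kcal/mol apart. By charge is meant the IAO charge. The labelled atoms are C1, the fluorine-bearing ketene carbon, C3, the central ketene carbon, C4, the aldehyde carbon, and O5, the aldehyde oxygen; at them C1-C4 and C3-O5 form, and C1-C3 and C4-O5 each drop to a single bond. Signs aside, the labelled atoms bear about as much charge at the transition state as at the reactant end of the path. In every 100 steps computed alike whose labelled atoms bear about as much charge, signs aside, at the transition state, acetonitrile in the conductor-like model lowers the barrier in 55, raises it in 12 and leaves it about the same in 33: this step belongs to the 55 with the lower barrier; in SMD acetonitrile lowers this step's barrier.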